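`C[CH2:4][C@H:3](N)[C:7](=O)O`

Question: what does exchanging the hydroxy group on C7 for a methyl group do to the barrier of this fragmentation, and what differs at the two saddle points?

Read the structures as drawn. The hydroxy member is `C[CH2:4][C@H:3](N)[C:7](=O)O`, the methyl member `C[C:7](=O)[C@@H:3](N)[CH2:4]C`. In both, C3 carries an amino group and is bonded to C4 and to C7. C4 carries H4 and a methyl group. C7 is a carbonyl carbon, and the varied group sits directly on it. C7 is itself a reacting atom: C3-C7 breaks and C7-H4 forms, while C4-H4 breaks. In the products C3 and C4 share a double bond in `C/[CH:4]=[CH:3]\N`, and C7 sits in `O=[CH:7]O` or in `C[CH:7]=O`. The reacting atoms C3, C4, C7 and H4 form a ring of four atoms at the saddle point.

The forecaster reasoned that H4 would arrive at C7 with hydride-like character, so that the group on C7 should govern how readily the hydrogen is accepted. It reasoned that a hydroxy group would feed electron density into the carbonyl group, and that this would stabilise the reactant. That stabilisation was expected to be partly given up at the saddle point. A methyl group was expected to donate only weakly, so that C7 should accept H4 more readily. The forecaster also thought that a contact between the acid hydrogen and the amino group would stabilise the hydroxy reactant further. From both effects one would expect the methyl member to have the lower barrier, by a moderate margin.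

For the energies, the level is B3LYP-D3/TZVP in the gas phase and the energies are given in electronic energy, unless something else is named; a barrier is counted from the reactant as the data set optimised it on its own. The energies are the RGD1 data set's own, at B3LYP-D3/TZVP; the set assigned each saddle point to its reaction with a trained classifier and reports no path followed from any of them at a DFT level; bond orders and charges are ours, at B3LYP-D3(BJ)/def2-SVP on the data set's geometries. On which member has which barrier: the blind forecast that the methyl member would have the lower barrier holds: the barrier in electronic energy at B3LYP-D3/TZVP in the gas phase (above the reactant as the data set optimised it on its own) for the hydroxy member, 91.4 kcal/mol, is higher than that for the methyl member, 71.6 kcal/mol. The calculation gives the difference directly: the barrier in electronic energy at B3LYP-D3/TZVP in the gas phase (above the reactant as the data set optimised it on its own) of the hydroxy member lies 19.8 kcal/mol above that of the methyl member. On the size of the gap: the blind forecast of 3.0 kcal/mol for the gap by which the methyl member would lie below the other, both barriers taken in electronic energy at B3LYP-D3/TZVP in the gas phase (above the reactant as the data set optimised it on its own), came out 16.8 kcal/mol too small. On the product side, the reaction energy in electronic energy at B3LYP-D3/TZVP in the gas phase (between the molecules of the two sides, each as the data set optimised it on its own) for the hydroxy member, 27.7 kcal/mol, is higher than that for the methyl member, 22.5 kcal/mol.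

Now the two saddle points. For what comes next, bond orders are Wiberg bond orders in the IAO basis and charges are IAO charges, at B3LYP-D3(BJ)/def2-SVP on the data set's geometries. The varied group stands on C7. There the calculation gives this: the charge on C7 at the transition state of the hydroxy member, 0.38 e, is more positive than that at the transition state of the methyl member, 0.23 e. On the bonds of the hydroxy member: at the transition state of the hydroxy member, C3-C7 is less advanced than C7-H4, and at the transition state of the hydroxy member, C4-H4 is further along than C3-C7. On the bonds of the methyl member: at the transition state of the methyl member, C3-C7 is less advanced than C7-H4, and C4-H4 is further along than C3-C7 at the transition state of the methyl member. As to position, the transition state of the hydroxy member is late, and the transition state of the methyl member is central. Several quantities leave nothing to tell apart: the two members are about the same in the C7-H4 distance, the C3-C7 distance, the charge on H4 and the charge on C3, all at the transition state. At the other side of the ring of four, the charge on C4 at the transition state of the methyl member, 0.00 e, is more negative than that at the transition state of the hydroxy member, 0.06 e. The bond that gives up the hydrogen remains: C4-H4 at the transition state of the hydroxy member, 1.69 Å, is longer than that bond at the transition state of the methyl member, 1.63 Å. Which C4-H4 distance goes with which barrier in this pair? In this pair the lower barrier in electronic energy at B3LYP-D3/TZVP in the gas phase goes with the shorter C4-H4 distance at the transition state.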